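Start with the bonds you have to make and break in `CN(C)C(=O)[C:7]1=[CH:9][CH2:6][CH2:3][CH:5]=[CH:4]1.Cl[C:1]#[CH:12]>>CN(C)C(=O)[c:7]1[cH:9][cH:6][cH:3][cH:5][cH:4]1.Cl[CH:1]=[CH2:12]`: H6-C12 and H3-C1 form, H6-C6 and C3-H3 break. Now read the ring. C6 and C3 are neighbours among its six carbons, and each carries two hydrogens as drawn. One hydrogen leaves each carbon: H6 from C6, H3 from C3. Where do they land? On the two carbons of the alkyne: the former H6 on C12, and the former H3 on C1, the carbon that holds the chlorine. C6-C3 gains double-bond character, and the ring comes out as a benzene ring with the dimethylamide group on C7. C12-C1, drawn triple on the left, stands double on the right. The step drawn here, read from left to right, is a transfer of two hydrogens from a cyclohexadiene to an alkyne, drawn as one step.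

So what do you want to know about this step? How high is its barrier, and what does "the barrier" mean when one saddle point can be quoted as several numbers? From which starting point do you count, and what happens when you keep the geometries and change the method?

Take the reference number. What follows is electronic energy at ωB97M-V/def2-TZVP on geometries from B3LYP-D3(BJ)/def2-SVP in the gas phase, with each barrier counted from the separated molecules, wherever nothing else is named. For the step in front of you, the calculation gives a barrier of 32.3 kcal/mol at ωB97M-V/def2-TZVP//B3LYP-D3(BJ)/def2-SVP in the gas phase, in electronic energy, above the separated molecules.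

Is there another place to count from? Yes: at the reactant end of the path your two molecules form a complex, and that minimum is a starting point of its own. That zero gives the saddle point a barrier of 37.7 kcal/mol at ωB97M-V/def2-TZVP//B3LYP-D3(BJ)/def2-SVP in the gas phase, in electronic energy, above the complex of the two partners. How far apart do the two zeros lie on the level used for the geometries? Counted from the complex of the two partners the barrier in electronic energy at B3LYP-D3(BJ)/def2-SVP in the gas phase is 7.2 kcal/mol higher than counted from the separated molecules. The depth of the complex is no sharp number here: in a double-zeta basis close partners borrow each other's basis functions, and that lowers both the complex and the transition state by a few kcal/mol against the separated molecules.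

Now keep every geometry and change the method. What do you get? The barrier in electronic energy above the separated molecules in the gas phase, always with the saddle point and the minima on both sides as optimised at B3LYP-D3(BJ)/def2-SVP, comes to 21.4 kcal/mol at B3LYP-D3(BJ)/def2-SVP, 24.9 kcal/mol at B3LYP-D3(BJ)/def2-TZVP, 30.2 kcal/mol at M06-2X/6-31G(d), 22.1 kcal/mol at PBE0-D3(BJ)/def2-TZVP and 32.3 kcal/mol at ωB97M-V/def2-TZVP. That leaves three shifts to read. To begin with, going from B3LYP-D3(BJ)/def2-SVP to B3LYP-D3(BJ)/def2-TZVP//B3LYP-D3(BJ)/def2-SVP, in electronic energy in the gas phase, raises the barrier, counted from the separated molecules, by 3.5 kcal/mol. For the next one, going from B3LYP-D3(BJ)/def2-SVP to M06-2X/6-31G(d)//B3LYP-D3(BJ)/def2-SVP, in electronic energy in the gas phase, raises the barrier, counted from the separated molecules, by 8.8 kcal/mol. Finally, going from B3LYP-D3(BJ)/def2-SVP to PBE0-D3(BJ)/def2-TZVP//B3LYP-D3(BJ)/def2-SVP, in electronic energy in the gas phase, moves the barrier, counted from the separated molecules, by 0.7 kcal/mol: the two values count as about the same.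

And where does the step lead, once the hydrogens have arrived? The step has a reaction energy of -56.6 kcal/mol at ωB97M-V/def2-TZVP//B3LYP-D3(BJ)/def2-SVP in the gas phase, in electronic energy, between the minima at the two ends of the path. It also has a reaction energy of -60.8 kcal/mol at B3LYP-D3(BJ)/def2-SVP in the gas phase, in electronic energy, between the minima at the two ends of the path.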